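`C#[C:9][C:1](C)(N)[C-:7]=[NH2+:5]`

The reacting carbon C1 is a saturated centre: it bears a methyl group, an amino group and an ethynyl group attached through C9, and its remaining bond goes to C7. Next to it, C7 carries a formal negative charge and no hydrogen, and its only partners are C1 and N5. N5 is double-bonded to C7, holds two hydrogens and carries a formal positive charge. C9 is the inner carbon of the ethynyl group, triply bonded to a terminal carbon that carries one hydrogen. The reaction as drawn is `C#[C:9][C:1](C)(N)[C-:7]=[NH2+:5]>>C#[C:9]/[C:7]([NH2:5])=[C:1](\C)N`. The steps of one class all share one pattern of changing bonds between the same elements; in this step a carbon-carbon bond forms, a carbon-carbon bond breaks, a carbon-carbon single bond becomes a double bond and a carbon-nitrogen double bond becomes a single bond; the members are steps that start from one molecule, taken from a public data set and computed anew. Of a structure only the changing bonds, and which of them have an atom in common, decide on membership; 9 non-hydrogen atoms is the largest member's size. Both sides hold the same atoms, so the step is the isomerisation of one open-chain molecule. C1-C9 breaks and C7-C9 forms, which transfers the ethynyl group from C1 to its neighbour C7. In the same step, C7-N5 drops to a single bond and C7-C1 rises to a double bond. At the saddle point, C1, C7 and C9 form a three-membered ring, and N5 lies outside it. In the product, C7 bears the ethynyl group and the amino group of N5, C1 bears its methyl and amino groups, and no atom carries a formal charge. B3LYP-D3(BJ)/def2-SVP, gas phase, for energies, geometries and harmonic frequencies alike; in this class one molecule passes through the saddle point, and both barriers count from the minimum at the reactant end of the path. The zero-point energy is the vibrational energy left at absolute zero; the saddle point's share less the starting point's is added to the electronic barrier. This step has an electronic barrier of 23.3 kcal/mol; with zero-point energy it stands at 21.3 kcal/mol: a correction of -2.0 kcal/mol. 114 steps of the class are counted: their median correction is -1.7 kcal/mol, and four of five run from -2.2 kcal/mol to -1.3 kcal/mol; this step's correction lies inside that range. On a further step of the class take 1.7 kcal/mol off the electronic barrier and keep a margin of 0.5 kcal/mol: that held in at least four of five counted steps. Here: 23.3 kcal/mol less 1.7 kcal/mol leaves 21.6 kcal/mol, against 21.3 kcal/mol computed: 0.3 kcal/mol apart, inside the margin.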